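I start with the drawing: `CC(=O)[C:2]#[N+:3][N-:7]C.CC[C:6](C)=[S:4]>>CC[C@:6]1(C)[N:7](C)[N:3]=[C:2](C(C)=O)[S:4]1`. C2 carries an acetyl group. N7 carries a methyl group. N3 stands between C2 and N7. C6 carries a methyl group and an ethyl group, and it is doubly bonded to S4. Partner A is `C[N-:7][N+:3]#[C:2]C(C)=O`, which bears C2, N3 and N7, and partner B is `CC[C:6](C)=[S:4]`, which bears S4 and C6. The step drawn here, read from left to right, is a 1,3-dipolar cycloaddition of a nitrile imine to a thiocarbonyl group.

Now I count the changes. C2-S4 forms. N7-C6 forms. That closes a ring, and I count five atoms in it: C2, N3, N7, C6 and S4. S4-C6 drops to a single bond. C2-N3 is drawn triple on the left and double on the right. Three things stay open for me. How long are the new bonds at the saddle point? Where does that point lie between the two ends? Which partner gives electrons?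

I take the geometry next. The saddle point has a single imaginary frequency of 146i cm-1. The optimised structure there has lengths of 2.65 Å for C2-S4 and 2.51 Å for N7-C6 at the transition state. The finished ring has C2-S4 measuring 1.80 Å at the product end of the path and N7-C6 measuring 1.49 Å.

By bond order is meant the Wiberg bond order in the IAO basis, by charge the IAO charge, at B3LYP-D3(BJ)/def2-SVP. Which new bond has come further? The calculation has a bond order of 0.17 for C2-S4 at the transition state and a bond order of 0.16 for N7-C6. The two forming bonds have made 17% of their change in bond order on average. C2-S4 and N7-C6 are about equally far along at the transition state. The two drawn multiple bonds stand at a bond order of 2.08 for C2-N3 at the transition state and a bond order of 1.66 for S4-C6. I can now place the point on the path: this is an early transition state.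

Now the electrons. Partner A has given up 0.08 e of charge at the transition state, and partner B has taken up 0.08 e of charge at the transition state.

Now the height of the step. What follows is free energy (low modes after Grimme, 1 atm) at PBE0-D3(BJ)/def2-SVP on geometries from B3LYP-D3(BJ)/def2-SVP in the gas phase wherever nothing else is named, with each barrier counted from the separated molecules. The climb comes out as a barrier of 8.4 kcal/mol in free energy (low modes after Grimme, 1 atm) above the separated molecules at PBE0-D3(BJ)/def2-SVP//B3LYP-D3(BJ)/def2-SVP in the gas phase. Where does the step end? The calculation closes it with a reaction energy in free energy (low modes after Grimme, 1 atm) between the separate, relaxed molecules of the two sides at PBE0-D3(BJ)/def2-SVP//B3LYP-D3(BJ)/def2-SVP in the gas phase that comes to -54.3 kcal/mol.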